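The step drawn as `N[CH2:3][CH2:10][OH:7].CC(O)[C:8](=[O:5])[NH2:6]>>[O:7]=[CH2:10].CC(O)[C:8]([OH:5])([NH2:6])[CH2:3]N` makes and breaks these bonds: C8-C3 and O5-H7 form, C10-C3 and O7-H7 break. C10-O7 rises to a double bond and C8-O5 drops to a single bond. Read off the drawing, C3 passes from C10 to C8, and H7 passes from O7 to O5. At the saddle point, six of the seven named atoms form a ring: C3, C8, O5, H7, O7 and C10. C8-N6, a bond that changes too, lies outside it.

The saddle point and the minima on both sides were optimised at B3LYP-D3(BJ)/def2-SVP, and every other level here is a single point on those geometries. What has to be known? How high is the barrier at the level that found the structures? What does each other level give for this same saddle point? And how many kilocalories separate each of them from the geometry's own level?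

The level is B3LYP-D3(BJ)/def2-SVP in the gas phase and the energies are given in electronic energy, unless something else is named; a barrier is counted from the separated molecules. The calculation arrives at a 69.0 kcal/mol barrier in electronic energy above the separated molecules at B3LYP-D3(BJ)/def2-SVP in the gas phase. With the dispersion term left out, the same geometries yield a 77.8 kcal/mol barrier in electronic energy above the separated molecules at B3LYP/def2-SVP//B3LYP-D3(BJ)/def2-SVP in the gas phase. The next single point comes out as a 77.9 kcal/mol barrier in electronic energy above the separated molecules at M06-2X/def2-TZVP//B3LYP-D3(BJ)/def2-SVP in the gas phase. The remaining single point stands at an 80.5 kcal/mol barrier in electronic energy above the separated molecules at ωB97M-V/def2-TZVP//B3LYP-D3(BJ)/def2-SVP in the gas phase.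

What of the two sides themselves, with the saddle point set aside? The geometry's own level yields a reaction energy in electronic energy between the separate, relaxed molecules of the two sides at B3LYP-D3(BJ)/def2-SVP in the gas phase that comes to 18.1 kcal/mol. With the dispersion term left out, the step has a reaction energy in electronic energy between the separate, relaxed molecules of the two sides at B3LYP/def2-SVP//B3LYP-D3(BJ)/def2-SVP in the gas phase that comes to 21.6 kcal/mol. The next single point brings a reaction energy in electronic energy between the separate, relaxed molecules of the two sides at M06-2X/def2-TZVP//B3LYP-D3(BJ)/def2-SVP in the gas phase that comes to 18.9 kcal/mol. The remaining one brings a reaction energy in electronic energy between the separate, relaxed molecules of the two sides at ωB97M-V/def2-TZVP//B3LYP-D3(BJ)/def2-SVP in the gas phase that comes to 18.4 kcal/mol.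

Back to the barrier, then: how far does each number stand from the one at the geometry's own level, taken in the same order? At B3LYP-D3(BJ)/def2-SVP, in electronic energy, the D3(BJ) dispersion term lowers the barrier, counted from the separated molecules, by 8.8 kcal/mol. The next question concerns the first of the two other functionals, and the answer is direct: set against B3LYP-D3(BJ)/def2-SVP, M06-2X/def2-TZVP//B3LYP-D3(BJ)/def2-SVP raises the barrier, counted from the separated molecules, by 9.0 kcal/mol, both in electronic energy in the gas phase. For the remaining level, set against B3LYP-D3(BJ)/def2-SVP, ωB97M-V/def2-TZVP//B3LYP-D3(BJ)/def2-SVP raises the barrier, counted from the separated molecules, by 11.5 kcal/mol, both in electronic energy in the gas phase.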